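`Fc1ccc([C:5]2=[CH:2][CH2:3][CH2:6]2)cc1>>Fc1ccc([C:5]([CH:2]=[CH2:3])=[CH2:6])cc1`

`O=C(C(F)(F)F)[C:5]1=[CH:2][CH2:3][CH2:6]1>>O=C(C(F)(F)F)[C:5]([CH:2]=[CH2:3])=[CH2:6]`

The two reactions drawn here belong to one class: read from left to right, each is an electrocyclic ring opening of a cyclobutene.

The two structures differ in a single group, the one on C5. In the 4-fluorophenyl member that group is a benzene ring with fluorine para to its point of attachment; in the trifluoroacetyl member it is a carbonyl carbon that also bears a trifluoromethyl group. The rest of each reactant is the same four-membered carbon ring of C5, C2, C3 and C6, with a double bond between C5 and C2. C2 bears one hydrogen, while C3 and C6 are methylene carbons joined to each other. In both reactions C3-C6 breaks and no new bond forms between atoms that were apart. C2-C3 rises to a double bond, C5-C6 rises to a double bond, and C2-C5 drops to a single bond. The varied group stands on C5, which is directly bonded to C6, one end of the breaking bond, and is itself an end of the two ring bonds that change order there. Each product is an open diene, the chain C6, C5, C2, C3, with methylene ends at C6 and C3 and the group still on C5.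

Gaps of 1.0 kcal/mol or less are left uncalled; all barriers here come from one level, B3LYP-D3(BJ)/def2-SVP, in the gas phase; the two barriers have one kind of zero: the reactant at its lowest located minimum; both kinds of energy are asked on one set of geometries, optimised at B3LYP-D3(BJ)/def2-SVP, with the harmonic frequencies from there; a zero-point-corrected energy holds the electronic energy and the zero-point energy of the harmonic vibrations.

The 4-fluorophenyl member comes to a barrier of 35.5 kcal/mol in electronic energy, the trifluoroacetyl member to one of 34.1 kcal/mol; between the two lies a gap of 1.4 kcal/mol, the trifluoroacetyl member being the lower.

In the zero-point-corrected energy the barrier is 33.7 kcal/mol for the 4-fluorophenyl member and 32.4 kcal/mol for the trifluoroacetyl member: the two lie 1.3 kcal/mol apart, and the trifluoroacetyl member has the lower barrier.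

From electronic energy to the zero-point-corrected energy the 4-fluorophenyl member's barrier moves by -1.8 kcal/mol and the trifluoroacetyl member's by -1.7 kcal/mol; taken as the trifluoroacetyl member's barrier less the 4-fluorophenyl member's, the gap is -1.4 kcal/mol in electronic energy and -1.3 kcal/mol in the zero-point-corrected energy, a move of 0.1 kcal/mol.

Over 177 counted pairs, made of 120 reactions of this class, by size, the median move is 1.8 kcal/mol for a barrier and 0.1 kcal/mol for a gap, and eight gaps of ten move by 0.3 kcal/mol or less; 110 of the pairs have a gap that is called in electronic energy: in the zero-point-corrected energy the order is kept in 109 of these, turned round in none and too close to call in 1; the count holds this pair too.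

Where a further pair of the class comes in, the estimate of the gap in the zero-point-corrected energy is the gap in electronic energy, to within 0.3 kcal/mol in eight cases of ten; against a gap's 0.1 kcal/mol, a barrier's own median move is 1.8 kcal/mol: twice as much or more; these numbers are on the change of the kind of energy alone, not on how true the harmonic treatment is.

This pair's own move of the gap, 0.1 kcal/mol, lies within the 0.3 kcal/mol of eight in ten; the order of the two holds, with the trifluoroacetyl member the lower in electronic energy as in the zero-point-corrected energy.

How often such an estimate holds was counted on some computed cases of the class; for further cases it may hold less often.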